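If `[CH2:5]=[CH:3][C:8](=[CH2:6])CCC` meets `[CH2:4]=[CH:2][N+](=O)[O-]`, which ring closes, and by which path?

Let me sharpen that: of the four paths open to these two molecules, does one stand apart in the calculation?

Begin with what the drawing tells us. The diene carries a propyl chain on C8, and its two ends are C5 and C6. The other partner has just two vinyl carbons, C2 and C4, with the nitro group on C2. Two bonds form, and a six-membered ring closes. They can pair up in two ways. In the meta pairing, C5 bonds to C4 and C6 bonds to C2: `CCC[C:8]([CH:3]=[CH2:5])=[CH2:6].O=[N+]([O-])[CH:2]=[CH2:4]>>CCC[C:8]1=[CH:3][CH2:5][CH2:4][C@@H:2]([N+](=O)[O-])[CH2:6]1`. This gives `CCC[C:8]1=[CH:3][CH2:5][CH2:4][C@@H:2]([N+](=O)[O-])[CH2:6]1`. In the para pairing, C5 bonds to C2 and C6 bonds to C4: `CCC[C:8]([CH:3]=[CH2:5])=[CH2:6].O=[N+]([O-])[CH:2]=[CH2:4]>>CCC[C:8]1=[CH:3][CH2:5][C@@H:2]([N+](=O)[O-])[CH2:4][CH2:6]1`. This gives `CCC[C:8]1=[CH:3][CH2:5][C@@H:2]([N+](=O)[O-])[CH2:4][CH2:6]1`. Either way, C3-C8 rises to a double bond, while C5-C3, C8-C6 and C2-C4 each drop to a single bond.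

Each pairing also comes in an endo and an exo form. That makes four paths: exo meta, endo meta, endo para and exo para. Three questions are open. How far has each new bond come at each transition state? How high is each barrier? Does the calculation separate the paths?

Take the bonds, and fix the yardstick at the outset: by bond order is meant the Wiberg bond order in the IAO basis, at B3LYP-D3(BJ)/def2-SVP. Start with the exo meta path, where C5-C4 has made 41% of its change in bond order at the transition state of the exo meta path, while C6-C2 has made 25% of its change in bond order. Move to the endo form of the same pairing: C5-C4 has made 41% of its change in bond order at the transition state of the endo meta path, while C6-C2 has made 24% of its change in bond order. Now the para pairing, in its endo form: C5-C2 has made 22% of its change in bond order at the transition state of the endo para path, while C6-C4 has made 40% of its change in bond order. Its exo form remains: C5-C2 has made 24% of its change in bond order at the transition state of the exo para path, while C6-C4 has made 43% of its change in bond order.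

Next come the barriers. The level is ωB97M-V/def2-TZVP//B3LYP-D3(BJ)/def2-SVP in the gas phase, the energies are given in electronic energy and a barrier is counted from the separated molecules, unless something else is named. The exo meta path has a 15.1 kcal/mol barrier in electronic energy above the separated molecules at ωB97M-V/def2-TZVP//B3LYP-D3(BJ)/def2-SVP in the gas phase on the exo meta path. The endo meta path shows a 13.8 kcal/mol barrier in electronic energy above the separated molecules at ωB97M-V/def2-TZVP//B3LYP-D3(BJ)/def2-SVP in the gas phase on the endo meta path. The endo para path comes to a 13.9 kcal/mol barrier in electronic energy above the separated molecules at ωB97M-V/def2-TZVP//B3LYP-D3(BJ)/def2-SVP in the gas phase on the endo para path. The exo para path has a 14.7 kcal/mol barrier in electronic energy above the separated molecules at ωB97M-V/def2-TZVP//B3LYP-D3(BJ)/def2-SVP in the gas phase on the exo para path.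

Now put the two endo paths side by side: the barrier in electronic energy above the separated molecules at ωB97M-V/def2-TZVP//B3LYP-D3(BJ)/def2-SVP in the gas phase of the endo meta path and that of the endo para path lie 0.1 kcal/mol apart, which counts as about the same. That brings us to your question, and here the endo meta path and the endo para path lie too close to name a winner.

What about the other neighbours? Set the exo para path beside the endo meta path, and the barrier in electronic energy above the separated molecules at ωB97M-V/def2-TZVP//B3LYP-D3(BJ)/def2-SVP in the gas phase on the endo meta path, 13.8 kcal/mol, and that on the exo para path, 14.7 kcal/mol, are about the same. Between the two exo paths, the barrier in electronic energy above the separated molecules at ωB97M-V/def2-TZVP//B3LYP-D3(BJ)/def2-SVP in the gas phase on the exo para path, 14.7 kcal/mol, and that on the exo meta path, 15.1 kcal/mol, are about the same. The meta pairing deserves its own look, as C5-C4 and C6-C2 form on both of its paths, one endo and one exo. Going from the endo meta path to the exo meta path raises the barrier in electronic energy above the separated molecules at ωB97M-V/def2-TZVP//B3LYP-D3(BJ)/def2-SVP in the gas phase by 1.3 kcal/mol, from 13.8 kcal/mol to 15.1 kcal/mol. Across all four paths, the calculation spans a range of 1.3 kcal/mol between the lowest and the highest value of the barrier in electronic energy above the separated molecules at ωB97M-V/def2-TZVP//B3LYP-D3(BJ)/def2-SVP in the gas phase in the series.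

Now look at the other end of each path, the separated product. In rising order of the reaction energy in electronic energy between the separate, relaxed molecules of the two sides at ωB97M-V/def2-TZVP//B3LYP-D3(BJ)/def2-SVP in the gas phase: the endo meta path, -52.5 kcal/mol, and the exo meta path, -52.5 kcal/mol, and the endo para path, -52.3 kcal/mol, and the exo para path, -52.3 kcal/mol, about the same.

Finally, return to the transition states and ask which new bond has come further. At the transition state of the endo para path, C5-C2 is less advanced than C6-C4. C5-C4 is further along than C6-C2 at the transition state of the endo meta path. C6-C4 is further along than C5-C2 at the transition state of the exo para path. And where on the way do these structures stand? In the calculation, the transition state is early in all four paths.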